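What can be read off the drawing before any energy is asked for? The reactant `CC(=O)N(C)[C:6]1=[CH:3][CH2:8][C:4](=O)[O:1][CH2:2]1` is a six-membered ring. In it the ester oxygen O1 joins the carbonyl carbon C4 to the methylene carbon C2. C2 is bonded to C6, which carries the nitrogen of an acetamide group with a methyl on it. C6 is drawn with a double bond to C3, and C3 is bonded to the methylene carbon C8, which returns to C4. The products are the diene `[CH2:8]=[CH:3][C:6](=[CH2:2])N(C)C(C)=O` and `O=[C:4]=[O:1]`. To get there, C8-C4 breaks and C2-O1 breaks. C8-C3 rises to a double bond, C6-C2 rises to a double bond, O1-C4 rises to a double bond, and C3-C6 drops to a single bond.

What would one expect from this alone? The forecaster reasoned that a fragmentation through a cyclic array of six reacting atoms should pass a single transition state with no intermediate. The forecaster argued that positive character would build on C2 as C2-O1 stretches, and that the neighbouring double bond and the nitrogen on C6 should support it, though it was probably mistaken about the nitrogen, which sits on the middle carbon of the allyl unit and cannot share that charge by resonance. The forecaster thought that the leaving oxygen would be supported as part of a carboxylate-like fragment with C4. It reasoned that C8-C4 would have no such help (mistakenly as regards the double bond, since C8 is allylic too) and should be the stronger bond, so C2-O1 was expected to change first. The forecaster pictured both breaking bonds stretched to intermediate lengths at the saddle point, so it expected a central transition state. For the barrier, the forecaster reasoned that the cost of two sigma bonds should be weighed against the supposed help from the nitrogen-bearing carbon.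

Before any number can be trusted, two conventions have to be known. On energies: energies are given in electronic energy at B3LYP-D3(BJ)/def2-SVP in the gas phase, unless something else is named, and a barrier is counted from the minimum at the reactant end of the path. On bonds: by bond order is meant the Wiberg bond order in the IAO basis.

Where do the two sigma bonds of the ring stand on the way up? In the calculation, at 26% of the stretch of the path in which the bonds change the electronic energy at B3LYP-D3(BJ)/def2-SVP in the gas phase is 30.6 kcal/mol above the minimum at the reactant end of the path, with C8-C4 at 1.58 Å (bond order 0.88), C2-O1 at 1.90 Å (0.67). The next place to look is the top of the profile, again at the same two bonds. There, at 52% of that stretch the energy is 40.8 kcal/mol, with C8-C4 at 1.79 Å (bond order 0.59), C2-O1 at 2.15 Å (0.30).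

Is that point the saddle? The transition state comes at 52% of the stretch of the path in which the bonds change. On its position, the blind forecast that the transition state would be central holds: judged by how far the bond changes have come, the transition state is central.

Which of the two bonds is further on there? C2-O1 is further along than C8-C4 at the transition state. As for the sequence over the whole path, the blind forecast that C2-O1 would change before C8-C4 along the path holds: along the path C8-C4 lags behind C2-O1.

Does anything interrupt the path between its two ends? The forecast that the path would run in one stage holds: the path has a single stage.

How high is the climb? The path itself has a 40.8 kcal/mol barrier in electronic energy above the minimum at the reactant end of the path at B3LYP-D3(BJ)/def2-SVP in the gas phase. A single-point energy on the same geometries yields a 46.4 kcal/mol barrier in electronic energy above the minimum at the reactant end of the path at ωB97M-V/def2-TZVP//B3LYP-D3(BJ)/def2-SVP in the gas phase. Regarding the height, the blind forecast of 36.0 kcal/mol for the barrier in electronic energy above the minimum at the reactant end of the path at B3LYP-D3(BJ)/def2-SVP in the gas phase was 4.8 kcal/mol too low.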